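`c1cc[c:8]([O:4]/[CH:5]=[N:1]/c2ccoc2)cc1`

As drawn, a phenyl ring sits on the oxygen O4 and a furan ring on the nitrogen N1, with the carbon C5 between these two heteroatoms: `c1cc[c:8]([O:4]/[CH:5]=[N:1]/c2ccoc2)cc1>>c1cc[c:8]([N:1](c2ccoc2)[CH:5]=[O:4])cc1`. As drawn, from left to right, this step is a Chapman rearrangement.

The reactant is an imidate of formic acid: C8, a ring carbon of the phenyl group, is bonded to O4, O4 is singly bonded to C5, and C5 is doubly bonded to N1. C5 bears one hydrogen. The furan ring is attached to N1 through a ring carbon that has no bond to the ring oxygen, and N1 bears no hydrogen. The product is a formamide in which N1 bears the formyl carbon C5, the phenyl ring and the furan ring. C8-N1 forms and C8-O4 breaks. O4-C5 rises to a double bond, and C5-N1 drops to a single bond. N1 has two neighbours in the reactant and three in the product; O4 has two in the reactant and one in the product. C8 is bonded to oxygen in the reactant and to nitrogen in the product, and each ring carbon next to C8 bears a hydrogen.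

By reaction energy is meant the difference between the reactant and the product, each at its lowest located minimum; the energies are electronic, in the gas phase; both levels are run on one set of geometries, from B3LYP-D3(BJ)/def2-SVP. At M06-2X/def2-TZVP this step's reaction energy is -18.5 kcal/mol; at ωB97M-V/def2-TZVP it is -20.0 kcal/mol; the shift is -1.5 kcal/mol. For this class (151 counted steps), shifts run from -1.7 kcal/mol to -0.7 kcal/mol in eight cases of ten, with a median of -1.2 kcal/mol; among those counted, this step lies inside that span. For a further step of this class, take 1.2 kcal/mol off the value at M06-2X/def2-TZVP, and the result estimates its reaction energy at ωB97M-V/def2-TZVP, allowing 0.5 kcal/mol, that span's farthest reach from its median; it is the shift's spread that the margin measures: how near either level comes to the true value is another matter. This step by the rule: -18.5 kcal/mol less 1.2 kcal/mol comes to -19.7 kcal/mol; the value computed at ωB97M-V/def2-TZVP is -20.0 kcal/mol, 0.3 kcal/mol away, inside the margin.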